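`CC1(Cc2ccccc2)C[C:1](=[O+:2][O-:6])C1`

Trust the drawing and nothing else for now. The reactant is built on a four-membered carbon ring. One ring carbon carries a methyl group and a benzyl group. The reacting carbon, C1, stands across the ring from that carbon, so the methyl and benzyl groups sit on no reacting atom and on no neighbour of one. The two ring neighbours of C1 are plain methylene groups. On C1 itself sits O2, joined by a double bond and bearing a formal positive charge. O6 is bonded to O2 alone and bears a formal negative charge.

The reaction as drawn is `CC1(Cc2ccccc2)C[C:1](=[O+:2][O-:6])C1>>C[C@]1(Cc2ccccc2)C[C@@:1]2(C1)[O:2][O:6]2`. The step drawn here, read from left to right, is a closure of a carbonyl oxide to a dioxirane. On the right of the arrow the four-membered ring is still there, and a three-membered ring of one carbon and two oxygens shares a single carbon with it. C1-O6 forms and closes the new ring. C1-O2 drops to a single bond. The formal charges are gone from the drawing.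

A drawing holds no energies, so the terms of every number come next. The setting, unless another is named: electronic energy, B3LYP-D3(BJ)/def2-SVP, the gas phase, with a barrier measured from the minimum at the reactant end of the path. By bond order is meant the Wiberg bond order in the IAO basis, by charge the IAO charge.

The bond to watch is C1-O6. How long is it on the climb, and what is its bond order? At 4% of the stretch of the path in which the bonds change, the electronic energy at B3LYP-D3(BJ)/def2-SVP in the gas phase is 19.1 kcal/mol above the minimum at the reactant end of the path, with C1-O6 at 1.98 Å (bond order 0.35).

Where does the transition state lie? The transition state is reached at 6% of the stretch of the path in which the bonds change.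

How high is the barrier to closing the ring? The climb comes out as a 19.2 kcal/mol barrier in electronic energy above the minimum at the reactant end of the path at B3LYP-D3(BJ)/def2-SVP in the gas phase. Beside it stands a 16.6 kcal/mol barrier in electronic energy above the minimum at the reactant end of the path at ωB97M-V/def2-TZVP//B3LYP-D3(BJ)/def2-SVP in the gas phase.

Is that transition state early or late, going by the bond change itself? Judged by how far the bond change has come at the transition state, 11% (under 40% early, over 60% late), the transition state is early; the per cent of the stretch says where it lies on the way, which is another measure. The path has a single stage.

Where does C1-O6 pass the middle of its change? C1-O6 reaches half of its change at 40% of the stretch of the path in which the bonds change.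

How short does C1-O6 get inside the stretch? At 99% of the stretch of the path in which the bonds change, the electronic energy at B3LYP-D3(BJ)/def2-SVP in the gas phase is 9.8 kcal/mol below the minimum at the reactant end of the path, with C1-O6 at 1.45 Å (bond order 0.90). From the point at 99% of that stretch the energy has 11.9 kcal/mol yet to fall to the minimum at the product end of the path. The calculation gives a -21.7 kcal/mol reaction energy in electronic energy between the minima at the two ends of the path at B3LYP-D3(BJ)/def2-SVP in the gas phase.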